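Start with the ketene `C[C:9](=[O:2])[C:4](=[C:3]=[O:7])C1CCC1`. Its ketene carbon C3 holds O7 and is joined to C4, which bears a cyclobutyl ring and the ketone carbon C9. C9 in turn carries a methyl group and O2. The partner `[CH2:8]=[O:1]` has two hydrogens on C8 beside O1. The step as drawn is `C[C:9](=[O:2])[C:4](C1CCC1)=[C:3]=[O:7].[CH2:8]=[O:1]>>C[C:9]1=[C:4](C2CCC2)[C:3](=[O:7])[O:1][CH2:8][O:2]1`. Two bonds form, O2-C8 and C3-O1. C9-C4 rises to a double bond, and C4-C3, O2-C9 and C8-O1 each drop to a single bond. The product `CC1=C(C2CCC2)C(=O)OCO1` is a six-membered ring. The step drawn here, read from left to right, is a [4+2] cycloaddition of an alpha-oxoketene with a carbonyl compound to a 1,3-dioxin-4-one.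

The forecaster reasoned that C3 should be strongly electrophilic and that O2 should be electron rich. It reasoned that formaldehyde would offer no substituent to get in the way, and that neither partner would need much distortion. The forecaster judged that the methyl and cyclobutyl groups would affect the barrier only slightly. The forecaster concluded that the ketene should take up formaldehyde readily. For the overall step, the forecaster reasoned that the ketene would end as an ester-type carbonyl and formaldehyde as a cyclic acetal. Two pi bonds traded for two carbon-oxygen sigma bonds should pay well, and the forecaster expected a downhill step.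

Barriers are counted from the separated molecules; unless something else is named they are given in electronic energy, in the gas phase, at ωB97M-V/def2-TZVP//B3LYP-D3(BJ)/def2-SVP. The calculation arrives at a barrier in electronic energy above the separated molecules at ωB97M-V/def2-TZVP//B3LYP-D3(BJ)/def2-SVP in the gas phase that comes to 6.7 kcal/mol. The blind forecast of 11.0 kcal/mol for the barrier in electronic energy above the separated molecules at ωB97M-V/def2-TZVP//B3LYP-D3(BJ)/def2-SVP in the gas phase came out 4.3 kcal/mol too high.

Next comes a barrier in electronic energy with zero-point energy above the separated molecules at ωB97M-V/def2-TZVP//B3LYP-D3(BJ)/def2-SVP in the gas phase that comes to 9.2 kcal/mol. After that stands a barrier in enthalpy above the separated molecules at ωB97M-V/def2-TZVP//B3LYP-D3(BJ)/def2-SVP in the gas phase that comes to 8.0 kcal/mol. The harmonic treatment brings a barrier in free energy (harmonic, 1 atm) above the separated molecules at ωB97M-V/def2-TZVP//B3LYP-D3(BJ)/def2-SVP in the gas phase that comes to 20.8 kcal/mol. Grimme's handling of the low modes brings a barrier in free energy (low modes after Grimme, 1 atm) above the separated molecules at ωB97M-V/def2-TZVP//B3LYP-D3(BJ)/def2-SVP in the gas phase that comes to 21.0 kcal/mol.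

The standard state of a free energy is the agreed concentration of each dissolved species to which that energy refers. On that footing the harmonic treatment has a barrier in free energy (harmonic, 1 M) above the separated molecules at ωB97M-V/def2-TZVP//B3LYP-D3(BJ)/def2-SVP in the gas phase that comes to 18.9 kcal/mol. The treatment after Grimme has a barrier in free energy (low modes after Grimme, 1 M) above the separated molecules at ωB97M-V/def2-TZVP//B3LYP-D3(BJ)/def2-SVP in the gas phase that comes to 19.1 kcal/mol.

Now to where the step leads. The path ends with a -30.7 kcal/mol reaction energy in electronic energy between the minima at the two ends of the path at ωB97M-V/def2-TZVP//B3LYP-D3(BJ)/def2-SVP in the gas phase. The same path shows a -30.8 kcal/mol reaction energy in electronic energy between the minima at the two ends of the path at B3LYP-D3(BJ)/def2-SVP in the gas phase. The calculation also has a -35.5 kcal/mol reaction energy in electronic energy between the separate, relaxed molecules of the two sides at ωB97M-V/def2-TZVP//B3LYP-D3(BJ)/def2-SVP in the gas phase. As for the energy of the whole step, the blind forecast of -30.0 kcal/mol for the reaction energy in electronic energy between the separate, relaxed molecules of the two sides at ωB97M-V/def2-TZVP//B3LYP-D3(BJ)/def2-SVP in the gas phase came out 5.5 kcal/mol too high.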